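`COc1ccc(/[CH:9]=[CH:7]/[O:4][CH2:6][C:5]#[CH:1])cc1>>COc1ccc([C@H:9]([CH:1]=[C:5]=[CH2:6])[CH:7]=[O:4])cc1`
`c1ccc(O/[CH:9]=[CH:7]/[O:4][CH2:6][C:5]#[CH:1])cc1>>c1ccc(O[C@@H:9]([CH:1]=[C:5]=[CH2:6])[CH:7]=[O:4])cc1`

The pair shown is made of two reactions of a single class: from left to right as drawn, a propargyl Claisen-type [3,3]-sigmatropic rearrangement to an allene each time.

In the 4-methoxyphenyl member and the phenoxy member alike, the same chain of atoms carries every change: C1, C5, C6, O4, C7 and C9. On the left-hand side of each reaction stands one molecule in which C1 and C5 form a terminal alkyne, C5 is bonded to the methylene carbon C6, C6 to the oxygen O4, O4 to C7, and C7 is joined by a double bond to C9. On the right-hand side stands one isomeric molecule. There C9 is a saturated carbon with one hydrogen and two branches: an aldehyde group made of C7 and O4, and an allene chain running from C1 through C5 to a methylene end at C6. The new bond on the right-hand side is C9-C1, and O4-C6 is gone. C7-O4 rises to a double bond, C6-C5 rises to a double bond, and C9-C7 drops to a single bond. C5-C1 is triple on the left-hand side and double on the right-hand side. The one changed group is the substituent on C9: in the 4-methoxyphenyl member a 4-methoxyphenyl group bonded through a ring carbon, in the phenoxy member a phenoxy group bonded through its oxygen. On each side this group sits on C9, an atom whose bonds change, next to C7; on the right-hand side it also stands next to C1.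

One definition serves both members: right-hand side less left-hand side, taken between the reactant and the product, each at its lowest located minimum; reactants and products keep the structures optimised at B3LYP-D3(BJ)/def2-SVP, at whichever level their energy is computed; lower means more negative or less positive, and a lower member is named only where the two differ by more than 1.0 kcal/mol; neither the kind of energy nor the medium changes: each number is an electronic reaction energy in the gas phase.

For the reaction energy at B3LYP-D3(BJ)/def2-SVP the calculation returns -20.4 kcal/mol for the 4-methoxyphenyl member and -25.3 kcal/mol for the phenoxy member; the phenoxy member's reaction energy is the lower of the two, by 4.9 kcal/mol.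

At ωB97M-V/def2-TZVP the 4-methoxyphenyl member shows a reaction energy of -20.7 kcal/mol, the phenoxy member one of -24.5 kcal/mol; the difference comes to 3.8 kcal/mol, and the lower value belongs to the phenoxy member.

Run the phenoxy member's reaction forwards and the 4-methoxyphenyl member's backwards, on paper: the energy of that exchange is the phenoxy member's reaction energy less the 4-methoxyphenyl member's.

As the level changes, the 4-methoxyphenyl member's reaction energy shifts by -0.3 kcal/mol, the phenoxy member's by +0.8 kcal/mol; with its sign, the difference is -4.9 kcal/mol before and -3.8 kcal/mol after the change, 1.1 kcal/mol apart.

In this class, where 79 pairs of 54 reactions are counted, a reaction energy shifts by 0.8 kcal/mol in the median, a difference by 0.7 kcal/mol (sizes only); eight in ten differences change by 1.4 kcal/mol at most; a lower member can be named at B3LYP-D3(BJ)/def2-SVP in 69 pairs: at ωB97M-V/def2-TZVP the same member is lower in 65, the other in none, and the call is too close in 4; this pair was itself counted.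

For one more pair from the class, carry the difference at B3LYP-D3(BJ)/def2-SVP over unchanged; eight times out of ten the difference at ωB97M-V/def2-TZVP lies within 1.4 kcal/mol of that; in 65 of the 69 ranked pairs the lower member stays the same; for a single reaction energy the median shift is 0.8 kcal/mol, above the difference's 0.7 kcal/mol yet under two times that; what is measured is the change of level, not the error of either level.

This pair: a change of 1.1 kcal/mol in the difference, within the 1.4 kcal/mol that covers eight pairs in ten; and the phenoxy member keeps the lower reaction energy from B3LYP-D3(BJ)/def2-SVP to ωB97M-V/def2-TZVP.

How often such an estimate holds was counted on some computed cases of the class; for further cases it may hold less often.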